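In `C[c:7]1[n:11][cH:2][cH:6][n:9][n:10]1` a six-membered ring holds three nitrogen atoms: C7 bears the methyl group and stands between N10 and N11, while C6 bears a hydrogen and stands between N9 and C2. In `[CH2:1]=[C:3](C)C(C)C` the double bond joins C3, which bears a methyl and an isopropyl group, to C1, a methylene end. The step as drawn is `C[c:7]1[n:11][cH:2][cH:6][n:9][n:10]1.CC(C)[C:3](C)=[CH2:1]>>CC(C)[C@:3]1(C)[C@@:7]2(C)[N:11]=[CH:2][C@H:6]([N:9]=[N:10]2)[CH2:1]1`. The step drawn here, read from left to right, is a Diels-Alder reaction of an azine with an alkene. Two bonds form, C7-C3 and C6-C1. In the product `CC(C)[C@@:3]1(C)[CH2:1][C@@H:6]2[CH:2]=[N:11][C@@:7]1(C)[N:10]=[N:9]2`, C7 and C6 are bridgeheads joined by three bridges: one through N11 and C2, one through N10 and N9, one through C3 and C1. N10-N9 and N11-C2 each rise to a double bond, and C3-C1 drops to a single bond.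

How high is the saddle point between these two ends, and does that height have one value? From where is it counted, and what happens to it when the same geometries go to other levels? For all that comes next, the level is ωB97M-V/def2-TZVP//B3LYP-D3(BJ)/def2-SVP in the gas phase and the energies are given in electronic energy, unless something else is named; a barrier is counted from the separated molecules. On this convention the calculation gives a barrier of 24.1 kcal/mol in electronic energy above the separated molecules at ωB97M-V/def2-TZVP//B3LYP-D3(BJ)/def2-SVP in the gas phase. The two molecules also form a complex at the reactant end of the path, and this minimum is a starting point of its own. That zero gives a barrier of 29.2 kcal/mol in electronic energy above the complex of the two partners at ωB97M-V/def2-TZVP//B3LYP-D3(BJ)/def2-SVP in the gas phase. How far apart do the two zeros lie at the level of the geometry? Counted from the complex of the two partners the barrier in electronic energy at B3LYP-D3(BJ)/def2-SVP in the gas phase is 7.2 kcal/mol higher than counted from the separated molecules. Keep basis-set superposition in mind: with a double-zeta basis, partners that sit close use each other's basis functions, so the complex and the saddle point both come out a few kcal/mol too low relative to the separated molecules.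

The next variable is the method, with the structures held fixed. What does each level make of the saddle point? The barrier in electronic energy above the separated molecules in the gas phase, always with the saddle point and the minima on both sides as optimised at B3LYP-D3(BJ)/def2-SVP, comes to 19.2 kcal/mol at B3LYP-D3(BJ)/def2-SVP, 18.9 kcal/mol at B3LYP-D3(BJ)/6-31G(d), 24.1 kcal/mol at B3LYP-D3(BJ)/def2-TZVP, 19.8 kcal/mol at PBE0-D3(BJ)/def2-TZVP and 24.1 kcal/mol at ωB97M-V/def2-TZVP. Each alternative can also be set against the level of the geometry. On that comparison, going from B3LYP-D3(BJ)/def2-SVP to B3LYP-D3(BJ)/6-31G(d)//B3LYP-D3(BJ)/def2-SVP, in electronic energy in the gas phase, moves the barrier, counted from the separated molecules, by 0.3 kcal/mol, which counts as about the same. Likewise, going from B3LYP-D3(BJ)/def2-SVP to PBE0-D3(BJ)/def2-TZVP//B3LYP-D3(BJ)/def2-SVP, in electronic energy in the gas phase, moves the barrier, counted from the separated molecules, by 0.6 kcal/mol, which counts as about the same. In the remaining pair, going from B3LYP-D3(BJ)/def2-SVP to B3LYP-D3(BJ)/def2-TZVP//B3LYP-D3(BJ)/def2-SVP, in electronic energy in the gas phase, raises the barrier, counted from the separated molecules, by 4.9 kcal/mol.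

Where does the step lead once the saddle point is passed? The geometry's level has a reaction energy in electronic energy between the minima at the two ends of the path at B3LYP-D3(BJ)/def2-SVP in the gas phase that comes to -1.5 kcal/mol. The home level has a reaction energy in electronic energy between the minima at the two ends of the path at ωB97M-V/def2-TZVP//B3LYP-D3(BJ)/def2-SVP in the gas phase that comes to -7.9 kcal/mol.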